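The bonds to make in `C=CC[N+:1](=[CH2:2])[O-:4].C1CC1[CH:3]=[CH2:7]>>C=CC[N:1]1[CH2:2][CH2:7][C@H:3](C2CC2)[O:4]1` are C2-C7 and O4-C3. The step drawn here, read from left to right, is a 1,3-dipolar cycloaddition of a nitrone to an alkene. The molecule on the left is the nitrone: N1 carries a formal plus charge and an allyl group, O4 carries a formal minus charge, and C2 is a methylene end double-bonded to N1. Its partner is the alkene, with a cyclopropyl group and one hydrogen on C3, while C7 is an unsubstituted methylene end. C2-N1 drops to a single bond. C7-C3 drops to a single bond as well. The product is a five-membered ring of N1, C2, C7, C3 and O4, and it shows no formal charges. Two methylene groups, C2 and C7, stand side by side in that ring, and C3 holds O4, C7, the cyclopropyl group and one hydrogen, with its configuration drawn as a defined stereocentre. At the saddle point the reacting atoms form a ring of five atoms, and the approach is exo, with cyclopropyl as the reference group on the alkene. All barriers rest on electronic energies from B3LYP-D3(BJ)/def2-SVP; the geometries are those optimised in the gas phase, and a solvent model enters by single-point energies on them; a barrier is counted from the separated molecules. For this step the calculation gives a barrier of 6.4 kcal/mol in the gas phase and of 9.0 kcal/mol in a conductor-like polarizable continuum model of acetonitrile: the change of medium shifts the barrier by +2.6 kcal/mol. With 489 steps of this class counted, the median of the shifts is +3.0 kcal/mol, and +1.6 kcal/mol to +4.4 kcal/mol is the span of eight in ten; this step is one of the counted; it lies within that span. Turning to a further step of this class, its barrier in the gas phase plus 3.0 kcal/mol stands for the one in the conductor-like model of acetonitrile, the margin being 1.4 kcal/mol, the farthest that the span runs from its median; that margin is on the change of medium alone. With this step's own numbers the rule reads 6.4 kcal/mol plus 3.0 kcal/mol, or 9.4 kcal/mol, beside 9.0 kcal/mol computed in the conductor-like model of acetonitrile, so that 0.4 kcal/mol lies between the two, inside the margin; the barrier in the gas phase, left as it is, lies 2.6 kcal/mol from the value computed in the conductor-like model of acetonitrile.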